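Study note for later, on this step: `COC(=O)[c:4]1o[cH:9][cH:7][cH:6]1.Fc1cc(F)cc([CH:1]=[O:8])c1>>COC(=O)[C@:4]12O[C@H:9]([CH:7]=[CH:6]1)[C@@H:1](c1cc(F)cc(F)c1)[O:8]2`.

The forecaster reasoned from the two structures that the five-membered ring would give up its ring stabilisation and that the aldehyde would give up a strong pi bond. As drawn, from left to right, this step is a hetero-Diels-Alder reaction of a diene with a heterodienophile. Partner A is `COC(=O)[c:4]1[cH:6][cH:7][cH:9]o1`, which bears C4, C6, C7 and C9, and partner B is `[O:8]=[CH:1]c1cc(F)cc(F)c1`, which bears C1 and O8.

Reading the drawing: C4 carries the ester group, C9 is the unsubstituted end of the ring, and the ring oxygen links C4 to C9. C1 is the aldehyde carbon on the aryl ring with its two fluorine atoms, and O8 is its oxygen. Two bonds form, C9-C1 and C4-O8. In the product C7-C6 rises to a double bond, C9-C7 and C6-C4 drop to single bonds, and C1-O8 drops to a single bond. C1 and O8 end up as a two-atom bridge between C9 and C4.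

The forecaster judged the product to be a costly one for those reasons, and it expected the barrier to carry that cost in free energy. It reasoned that the whole step would be uphill, so it expected a late transition state that would look like the product. The forecaster reasoned that the two fluorine atoms and the carbonyl oxygen would make C1 strongly electrophilic. It reasoned that distance from the ester group would make C9 the most nucleophilic ring carbon. C9-C1 should then be the more advanced bond at the transition state. The forecaster thought the ester group would pull electron density off C4, and it expected O8 to have little reason to approach early. C4-O8 should therefore stay clearly longer than C9-C1 at that point.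

Now the calculated saddle point, where the reacting atoms form a ring of six atoms on the exo path. The optimised structure has a C9-C1 distance of 1.85 Å at the transition state. The forecast of 2.02 Å for C9-C1 turned out 0.17 Å too long. On the oxygen side, the calculation has a C4-O8 distance of 1.93 Å. The forecast of 2.32 Å for C4-O8 turned out 0.39 Å too long. For comparison, the finished bonds show a C9-C1 distance of 1.58 Å at the product end of the path and a C4-O8 distance of 1.45 Å.

The bond orders are of Wiberg's kind, in the IAO basis and the charges are IAO charges, at B3LYP-D3(BJ)/def2-SVP. Next, how far each bond has come. The two new bonds show C9-C1 with a bond order of 0.62 at the transition state and C4-O8 with a bond order of 0.41. In terms of progress, C9-C1 stands at 67% of its change in bond order, and C4-O8 stands at 46% of its change in bond order. The two forming bonds have made 56% of their change in bond order on average. The blind forecast that the transition state would be late does not hold: this is a central transition state. Along the path the bonds change in one stage. The step carries a synchronicity of 0.81 at the transition state. Along the carbon chain of partner A there stand C7-C6 with a bond order of 1.66 at the transition state, C9-C7 with a bond order of 1.16 and C6-C4 with a bond order of 1.18. The aldehyde's carbon-oxygen bond appears as C1-O8 with a bond order of 1.28.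

Now the energy, and the convention for it. Unless the sentence names something else, read every energy as free energy (low modes after Grimme, 1 M) at ωB97M-V/def2-TZVP on geometries from B3LYP-D3(BJ)/def2-SVP in the gas phase and every barrier as measured from the separated molecules. For the orbitals, the gap from the HOMO of partner B to the LUMO of partner A at B3LYP-D3(BJ)/def2-SVP, 6.2 eV, is larger than the gap from the HOMO of partner A to the LUMO of partner B at B3LYP-D3(BJ)/def2-SVP, 4.4 eV. On charge, partner A has given up 0.30 e of charge at the transition state, and partner B has taken up 0.30 e of charge at the transition state. The price of getting into shape comes next: the electronic distortion energy of partner A at B3LYP-D3(BJ)/def2-SVP in the gas phase, 33.9 kcal/mol, is larger than that of partner B, 21.5 kcal/mol. The 33.9 kcal/mol of electronic energy to distort partner A, the 21.5 kcal/mol of electronic energy to distort partner B and the electronic interaction energy of -29.3 kcal/mol between them add up to the barrier of 26.1 kcal/mol in electronic energy above the separated molecules at B3LYP-D3(BJ)/def2-SVP in the gas phase. The calculation gives a barrier of 39.9 kcal/mol in free energy (low modes after Grimme, 1 M) above the separated molecules at ωB97M-V/def2-TZVP//B3LYP-D3(BJ)/def2-SVP in the gas phase. The blind forecast of 36.0 kcal/mol for the barrier in free energy (low modes after Grimme, 1 M) above the separated molecules at ωB97M-V/def2-TZVP//B3LYP-D3(BJ)/def2-SVP in the gas phase turned out 3.9 kcal/mol too low.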